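For the step `c1ccc([N+:3](=[CH2:4])[O-:8])cc1.O=[N+]([O-])[CH:9]=[CH2:5]>>O=[N+]([O-])[C@@H:9]1[CH2:4][N:3](c2ccccc2)[O:8][CH2:5]1`, how high is the barrier, how long are the forming bonds at the transition state, and how far along the path does that transition state lie?

On seeing the structures, the forecaster thought that the nitrone would be the electron-rich molecule and that the nitro-bearing alkene would be strongly electron-poor. As drawn, from left to right, this step is a 1,3-dipolar cycloaddition of a nitrone to an alkene. Partner A is `[CH2:4]=[N+:3]([O-:8])c1ccccc1`, which bears N3, C4 and O8, and partner B is `[CH2:5]=[CH:9][N+](=O)[O-]`, which bears C5 and C9. In partner A, N3 carries the phenyl ring and O8, and it is doubly bonded to C4. In partner B, C9 carries the nitro group and is doubly bonded to the methylene end C5. The bonds C4-C9 and O8-C5 form, and C4-N3 and C9-C5 each drop to a single bond. The product ring has five atoms, running N3, O8, C5, C9, C4.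

The forecaster reasoned that the highest occupied orbital of partner A would be concentrated on O8. It reasoned that the lowest empty orbital of partner B would have its largest lobe on C5. The forecaster concluded that O8 and C5 would form the dominant pairing. The forecaster expected O8-C5 to be the shorter of the two partial bonds at the transition state, and it expected C4-C9 to be the longer one. The forecaster judged that the strongly exergonic character of the step should push the transition state toward the reactant side. Both partial bonds should then still be long, and the transition state should be early. The forecaster argued that the nitro group should keep the electronic barrier modest. It reasoned that the free-energy cost above the complex would come mainly from the entropy lost in organizing the two partners.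

The calculation comes next, starting with the height of the barrier. What follows is free energy (low modes after Grimme, 1 atm) at ωB97M-V/def2-TZVP on geometries from B3LYP-D3(BJ)/def2-SVP in the gas phase, with each barrier counted from the complex of the two partners, wherever nothing else is named. Level after level on the same structures (the saddle point and the minima on both sides, from B3LYP-D3(BJ)/def2-SVP), the barrier in free energy (low modes after Grimme, 1 atm) above the complex of the two partners in the gas phase reads 8.7 kcal/mol at B3LYP-D3(BJ)/def2-SVP, 6.5 kcal/mol at PBE0-D3(BJ)/def2-SVP, 11.9 kcal/mol at ωB97X-D/6-311+G(d,p), 12.4 kcal/mol at ωB97X-D/def2-TZVP and 11.4 kcal/mol at ωB97M-V/def2-TZVP. The blind forecast of 17.5 kcal/mol for the barrier in free energy (low modes after Grimme, 1 atm) above the complex of the two partners at ωB97M-V/def2-TZVP//B3LYP-D3(BJ)/def2-SVP in the gas phase proved 6.1 kcal/mol too high. The calculation assigns the step a -27.6 kcal/mol reaction energy in free energy (low modes after Grimme, 1 atm) between the minima at the two ends of the path at ωB97M-V/def2-TZVP//B3LYP-D3(BJ)/def2-SVP in the gas phase.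

Turning to the orbitals, the calculation places the HOMO of partner A at -6.2 eV at B3LYP-D3(BJ)/def2-SVP and the LUMO of partner B at -2.7 eV at B3LYP-D3(BJ)/def2-SVP. Partner B and partner A then contribute the HOMO of partner B at -8.2 eV at B3LYP-D3(BJ)/def2-SVP and the LUMO of partner A at -1.6 eV at B3LYP-D3(BJ)/def2-SVP. The gap from the HOMO of partner A to the LUMO of partner B at B3LYP-D3(BJ)/def2-SVP, 3.5 eV, is smaller than the gap from the HOMO of partner B to the LUMO of partner A at B3LYP-D3(BJ)/def2-SVP, 6.6 eV.

The next question is the geometry of the saddle point. The optimised structure has a C4-C9 distance of 2.29 Å at the transition state. The forecast of 2.35 Å for C4-C9 proved 0.06 Å too long, which counts as a hit. The other forming bond shows an O8-C5 distance of 1.97 Å. The forecast of 2.05 Å for O8-C5 proved 0.08 Å too long, which counts as a hit. The closed ring has a C4-C9 distance of 1.55 Å at the product end of the path and an O8-C5 distance of 1.44 Å. For the shapes taken up on the way, the electronic distortion energy of partner A at B3LYP-D3(BJ)/def2-SVP in the gas phase, 8.9 kcal/mol, and that of partner B, 8.5 kcal/mol, are about the same. Between the distorted partners the calculation finds an electronic interaction energy of -19.8 kcal/mol between the two distorted partners at the transition state at B3LYP-D3(BJ)/def2-SVP in the gas phase.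

What remains is how far the electrons have moved. Bond orders are Wiberg bond orders in the IAO basis and charges are IAO charges, at B3LYP-D3(BJ)/def2-SVP. Partner A has given up 0.11 e of charge at the transition state, and partner B has taken up 0.11 e of charge at the transition state. Along the path the bonds change in one stage. The forming bonds appear as C4-C9 with a bond order of 0.31 at the transition state and O8-C5 with a bond order of 0.42. Beside them stand C4-N3 with a bond order of 1.41, C9-C5 with a bond order of 1.45 and N3-O8 with a bond order of 1.18. C4-C9 stands at 30% of its change in bond order, and O8-C5 stands at 41% of its change in bond order. On average the two forming bonds stand at 35% of their change in bond order. The blind forecast that the transition state would be early holds: the transition state is early.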